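`c1ccc(O/[CH:8]=[CH:5]/[CH:6]=[CH2:4])cc1.FC(F)[CH:7]=[O:1]`

The aldehyde `O=CC(F)F` is common to both reactions, and so is the four-carbon chain of its partner, C8, C5, C6 and C4. The phenoxy member is drawn as `c1ccc(O/[CH:8]=[CH:5]/[CH:6]=[CH2:4])cc1.FC(F)[CH:7]=[O:1]>>FC(F)[C@H:7]1[C@@H:8](Oc2ccccc2)[CH:5]=[CH:6][CH2:4][O:1]1`, the hydrogen member as `[CH2:8]=[CH:5][CH:6]=[CH2:4].FC(F)[CH:7]=[O:1]>>FC(F)[C@@H:7]1[CH2:8][CH:5]=[CH:6][CH2:4][O:1]1`. In each, C8-C7 forms and C4-O1 forms, C7-O1, C8-C5 and C6-C4 drop to single bonds and C5-C6 rises to a double bond, so a six-membered ring closes that holds O1. The one difference sits on C8. In the hydrogen member C8 is a methylene end; in the phenoxy member one of its hydrogens is replaced by a phenoxy group, attached through oxygen. C8 is itself a reacting atom, one that gains a bond to C7, and the group stands directly on it. How high is the barrier in each member? How do the two new bonds compare at the transition state, and what charge does C8 carry there?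

Energies are given in electronic energy at ωB97M-V/def2-TZVP//B3LYP-D3(BJ)/def2-SVP in the gas phase and a barrier is counted from the separated molecules, unless something else is named. In the calculation, from the hydrogen member to the phenoxy member the barrier in electronic energy above the separated molecules at ωB97M-V/def2-TZVP//B3LYP-D3(BJ)/def2-SVP in the gas phase goes up by 2.9 kcal/mol, from 19.5 kcal/mol to 22.4 kcal/mol.

For the comparison of the transition states, bond orders are Wiberg bond orders in the IAO basis and charges are IAO charges, at B3LYP-D3(BJ)/def2-SVP. The varied group stands on C8. The bond to look at next is C8-C7. How long is it in each member? C8-C7 at the transition state of the phenoxy member, 2.08 Å, is longer than that bond at the transition state of the hydrogen member, 2.03 Å. The other new bond lies at the opposite end of the chain, between C4 and O1, and its length is the next question. C4-O1 at the transition state of the phenoxy member, 2.00 Å, is shorter than that bond at the transition state of the hydrogen member, 2.10 Å. As for the position of each saddle point along the path, the transition state of the hydrogen member is early, and the transition state of the phenoxy member is central.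

C8 is the atom that carries the group, and its charge comes next. The charge on C8 at the transition state of the hydrogen member, -0.28 e, is more negative than that at the transition state of the phenoxy member, 0.06 e. Its new bonding partner C7 shows 0.13 e on C7 at the transition state of the hydrogen member, against 0.11 e on C7 at the transition state of the phenoxy member. At the other new bond, the two members are about the same in the charge on C4 and the charge on O1, all at the transition state.

Where does the step end? The reaction energy in electronic energy between the separate, relaxed molecules of the two sides at ωB97M-V/def2-TZVP//B3LYP-D3(BJ)/def2-SVP in the gas phase for the phenoxy member, -30.8 kcal/mol, is higher than that for the hydrogen member, -33.9 kcal/mol. With the method used for the geometries, the barrier in electronic energy above the separated molecules at B3LYP-D3(BJ)/def2-SVP in the gas phase for the phenoxy member, 15.8 kcal/mol, is higher than that for the hydrogen member, 13.8 kcal/mol.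

Does the C4-O1 distance at the transition state go along with the barrier in this pair?

In this pair the lower barrier in electronic energy above the separated molecules at ωB97M-V/def2-TZVP//B3LYP-D3(BJ)/def2-SVP in the gas phase goes with the longer C4-O1 distance at the transition state.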